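What does it take to get across this step, `C[N+:5](=[CH2:4])[N-:6]C(=O)C(F)(F)F.COC(=O)OC[C:8]#[CH:9]>>COC(=O)OC[C:8]1=[CH:9][CH2:4][N:5](C)[N:6]1C(=O)C(F)(F)F`, and what does its transition state look like?

Seeing the structures, the forecaster reasoned that the trifluoroacetyl group would pull the negative charge of N6 onto its carbonyl oxygen. Let me set out what is drawn before following that thought further. As drawn, from left to right, this step is a 1,3-dipolar cycloaddition of an azomethine imine to an alkyne. Partner A is `[CH2:4]=[N+:5](C)[N-:6]C(=O)C(F)(F)F`, which bears C4, N5 and N6, and partner B is `[CH:9]#[C:8]COC(=O)OC`, which bears C8 and C9.

Look at partner A. Its positive nitrogen N5 stands between the methylene carbon C4 and the negative nitrogen N6, and N6 bears the trifluoroacetyl group. In partner B the triple bond joins the terminal carbon C9 to C8, and C8 bears the chain that ends in the carbonate. Two bonds form, C4-C9 and N6-C8. The product as drawn holds a five-membered ring.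

Now back to the forecaster. To the forecaster, the pull of the trifluoroacetyl group would make N6 a weaker nucleophile and would lower the occupied frontier orbital of partner A. Partner B was thought to be essentially unactivated, since its carbonate should be too remote to act on the triple bond. The forecaster concluded that the barrier should stand somewhat above that of an unsubstituted azomethine imine.

The two lengths came from the polarity of the ends. The forecaster reasoned that C9 should be the more nucleophilic end of the triple bond and that C4 should be the electrophilic end of the dipole. The forecaster inferred that C4-C9 should be the more advanced bond and that N6-C8 should lag behind it. Both bonds were expected to stay distant from their final lengths while the triple bond would be only partly rehybridized. The forecaster concluded that the transition state would be central.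

Let us turn to the calculation, taking the geometry before the energies. The optimised saddle point has a single imaginary frequency of 337i cm-1. Take the new carbon-carbon contact to begin with: the structure has C4-C9 measuring 2.28 Å at the transition state, and the forecast of 2.20 Å for C4-C9 turned out 0.08 Å too short, which counts as a hit. The nitrogen-carbon contact comes next, with N6-C8 measuring 2.36 Å; the forecast of 2.45 Å for N6-C8 turned out 0.09 Å too long, which counts as a hit. For comparison, the finished ring has C4-C9 measuring 1.51 Å at the product end of the path and N6-C8 measuring 1.43 Å. The motion over the saddle point can be divided between these two contacts: of the stretching of the two forming bonds in the imaginary mode, C4-C9 makes up 73%.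

Lengths are one measure of progress, and bond orders are another. By bond order is meant the Wiberg bond order in the IAO basis, by charge the IAO charge, at B3LYP-D3(BJ)/def2-SVP. The saddle point carries a C4-C9 bond order of 0.27 at the transition state and an N6-C8 bond order of 0.19. The bonds already present in the partners carry a C4-N5 bond order of 1.47 and a C9-C8 bond order of 2.58. Expressed as progress, C4-C9 stands at 27% of its change in bond order, and N6-C8 stands at 19% of its change in bond order. The two forming bonds have made 23% of their change in bond order on average. On the look of the transition state, the blind forecast that the transition state would be central does not hold: this is an early transition state. Along the path the bonds change in one stage.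

That leaves the energies, so the conventions come here. Here the level is ωB97M-V/def2-TZVP//B3LYP-D3(BJ)/def2-SVP in the gas phase, energies are told in electronic energy and a barrier is measured from the complex of the two partners, save where something else is named. The price of reaching the saddle point can be split into what each partner pays and what they get back from each other. The 19.8 kcal/mol of electronic energy to distort partner A, the 12.7 kcal/mol of electronic energy to distort partner B and the electronic interaction energy of -26.3 kcal/mol between them add up to the barrier of 6.2 kcal/mol in electronic energy above the separated molecules at B3LYP-D3(BJ)/def2-SVP in the gas phase. At the far end of the step stands a reaction energy that comes to -61.2 kcal/mol between the minima at the two ends of the path, in electronic energy at ωB97M-V/def2-TZVP//B3LYP-D3(BJ)/def2-SVP in the gas phase. Finally, your question of what it takes: the step has an 11.9 kcal/mol barrier above the complex of the two partners, in electronic energy at ωB97M-V/def2-TZVP//B3LYP-D3(BJ)/def2-SVP in the gas phase, and the blind forecast of 22.0 kcal/mol for the barrier in electronic energy above the complex of the two partners at ωB97M-V/def2-TZVP//B3LYP-D3(BJ)/def2-SVP in the gas phase turned out 10.1 kcal/mol too high.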